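`C[C@@:9](c1ccccn1)([CH2:6][CH:5]=[CH2:7])[CH:2]=[CH2:4]`

The bonds change in a ring of six atoms, C4, C2, C9, C6, C5 and C7, and at the transition state this ring has the shape of a chair. In the reactant, `C[C@@:9](c1ccccn1)([CH2:6][CH:5]=[CH2:7])[CH:2]=[CH2:4]`, the same six atoms form an open chain. C4 and C2 are the two carbons of a vinyl group, and C2 is bonded to C9. C9 is also bonded to C6, the methylene carbon of an allyl group, and that group continues through C5 to its methylene end, C7, with a double bond between C5 and C7. C9 is a quaternary, stereogenic carbon with four different groups: the vinyl group, the allyl group, a methyl group and a pyridine ring, which is attached through the ring carbon next to its nitrogen. C2, C4, C5, C6 and C7 carry hydrogen atoms alone besides their chain neighbours.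

In this step, C7-C4 forms between the two methylene ends of the chain, and C6-C9 breaks at the quaternary carbon. Within the ring, C5-C6 rises to a double bond and C9-C2 rises to a double bond, while C7-C5 drops to a single bond and C2-C4 drops to a single bond.

The product is `C/[C:9](c1ccccn1)=[CH:2]\[CH2:4][CH2:7][CH:5]=[CH2:6]`, again an open chain. The methyl group and the pyridine ring both remain on C9, which is now a doubly bonded carbon and is no longer stereogenic. C2 carries one hydrogen and links C9 to the two adjacent methylene carbons, C4 and C7. C7 is bonded to C5, and C5 and C6 form a vinyl group at the far end of the chain. The double bond at C9 is drawn with the pyridine ring trans to this chain and the methyl group cis to it.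

A card of this reaction's class is counted over 32 reactions that we have computed ourselves, each with a path that joins its two ends; each is, as drawn, a Cope rearrangement; all of them are computed here along the path that passes through a chair-shaped saddle point and forms the new stereogenic double bond in the (E) form, start from a 3,3-disubstituted 1,5-diene, and vary in the second group on the saturated carbon that bears a methyl group. A barrier counts from the minimum at the reactant end of the path; all energies are electronic, at ωB97M-V/def2-TZVP//B3LYP-D3(BJ)/def2-SVP in the gas phase. Eight of ten barriers of the card lie between 33.5 kcal/mol and 37.9 kcal/mol; the median is 35.0 kcal/mol. How far such an estimate carries, the members show: left out in turn and given the median of the others, they are missed by 1.7 kcal/mol on the mean; for 59% of them the estimate lies within two kcal/mol. Made without this reaction, the estimate is 35.2 kcal/mol. Calculated, the barrier is 34.1 kcal/mol. That lies inside the span of the card's middle eight tenths. The estimate is 1.1 kcal/mol too high; this miss is smaller than the card's mean error, 1.7 kcal/mol. At the saddle point, for C7-C4 eight of ten of the card's reactions have 2.13 Å to 2.23 Å, the card estimates 2.19 Å, and the calculation gives 2.22 Å; for C6-C9 eight of ten of the card's reactions have 2.11 Å to 2.17 Å, the card estimates 2.13 Å, and the calculation gives 2.16 Å. As judged by how far its bonds have changed, the saddle point is central.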